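In `CC[SiH2:8][CH2:3]/[CH:1]=[CH:6]/C>>CC[SiH2:8][C@H:6](C)[CH:1]=[CH2:3]`, Si8-C6 forms. Si8-C3 breaks. As drawn, from left to right, this step is a 1,3-silyl shift of an allylsilane. The reactant, `C/[CH:6]=[CH:1]/[CH2:3][SiH2:8]CC`, is an open chain with a silicon atom inside it. Si8 carries an ethyl group, two hydrogen atoms and the methylene carbon C3. C3 is joined to C1, and C1 is joined to C6 by a double bond drawn trans, with C3 and the methyl group of C6 on opposite sides of it. C1 and C6 each carry one hydrogen atom, and C3 carries two. The three carbons C3, C1 and C6 make up the unit in which the carbon-carbon bonds change. C3 and C6 are its two ends, with C1 between them, and Si8 is bonded to one end in the reactant and to the other in the product. The ethyl group, the two hydrogen atoms on silicon and the methyl group on C6 keep all their bonds. In the carbon unit, C3-C1 rises to a double bond and C1-C6 drops to a single bond. The product, `[CH2:3]=[CH:1][C@@H:6](C)[SiH2:8]CC`, has a terminal vinyl group in which C3 is a methylene end. C6 is now a stereocentre bearing Si8, C1, the methyl group and one hydrogen atom. Each of the two structures is an open chain, and every atom in them is formally neutral. Gas phase, electronic energies, barriers from the reactant at its lowest located minimum; the geometries come from B3LYP-D3(BJ)/def2-SVP. The barrier of this step: 53.5 kcal/mol at B3LYP/def2-SVP; 52.4 kcal/mol at B3LYP-D3(BJ)/def2-SVP; the move, -1.1 kcal/mol. The class's own record, 135 steps computed alike: a median move of -1.6 kcal/mol, eight of ten from -2.6 kcal/mol to -0.4 kcal/mol: this step lies inside that span. A next step of this class computed alike: its barrier at B3LYP/def2-SVP plus the class's median, give or take 1.2 kcal/mol, is what to expect at B3LYP-D3(BJ)/def2-SVP: it held in eight of ten or more of these steps. For this step the sum is 51.9 kcal/mol and the barrier at B3LYP-D3(BJ)/def2-SVP 52.4 kcal/mol: 0.5 kcal/mol apart, within the allowance; taken as it is, the barrier at B3LYP/def2-SVP misses that at B3LYP-D3(BJ)/def2-SVP by 1.1 kcal/mol; this step is one of the 135 steps counted.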